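Two molecules are drawn, and the groups on and next to their reacting atoms can be read straight off the structures: `Fc1ccc([C:8]#[N+:2][O-:1])cc1.C[C:3]#[C:4]C=O>>C[c:3]1[o:1][n:2][c:8](-c2ccc(F)cc2)[c:4]1C=O`. The step drawn here, read from left to right, is a 1,3-dipolar cycloaddition of a nitrile oxide to an alkyne.

The nitrile oxide is a chain of three atoms, C8, N2 and O1. C8 carries a benzene ring with a fluorine atom para to C8, and this ring is the one group on the chain. N2 stands in the middle and carries a formal positive charge. O1 is the end of the chain and carries a formal negative charge. C8-N2 is drawn as a triple bond, and N2-O1 as a single bond.

The alkyne is a chain of four carbons with the triple bond C4-C3 in the middle. C3 carries a methyl group. C4 carries an aldehyde group, so the carbonyl carbon stands right next to a reacting atom. Neither C3 nor C4 bears a hydrogen.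

The drawing also fixes which ends pair up: C8 goes to C4, and O1 goes to C3. Two bonds form, C8-C4 and O1-C3. At the saddle point the reacting atoms C8, N2, O1, C3 and C4 form a ring of five atoms. As drawn, C8-N2 drops to a double bond, and C4-C3 drops to a double bond.

The product holds a new ring of five atoms, and the formal charges are gone. In it C3 bears the methyl group, C4 the aldehyde group and C8 the fluorinated benzene ring.

In this class two molecules meet at the saddle point; level, geometries and harmonic frequencies: B3LYP-D3(BJ)/def2-SVP, gas phase; both barriers count from the separated molecules. Added here is the change in zero-point energy, the energy that a molecule's vibrations keep even at absolute zero. A correction of +0.7 kcal/mol leads from 7.4 kcal/mol in electronic energy to 8.1 kcal/mol with zero-point energy. 118 reactions counted for the class: a median correction of +0.6 kcal/mol, four in five between +0.3 kcal/mol and +1.0 kcal/mol. A margin of 0.4 kcal/mol around the electronic barrier plus 0.6 kcal/mol took in at least four in five of these reactions: keep it for a further reaction. Here: 8.0 kcal/mol by the sum, 8.1 kcal/mol by the calculation: 0.1 kcal/mol apart, inside the margin.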